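`COC(=O)[C:7]1=[C:2](C(F)(F)F)[CH2:1][S:9](=O)(=O)[CH2:4]1>>COC(=O)[C:7]([C:2](C(F)(F)F)=[CH2:1])=[CH2:4].O=[S:9]=O`

`CC(C)(C)O[C:7]1=[C:2](C(F)(F)F)[CH2:1][S:9](=O)(=O)[CH2:4]1>>CC(C)(C)O[C:7]([C:2](C(F)(F)F)=[CH2:1])=[CH2:4].O=[S:9]=O`

One class holds both reactions shown: taken from left to right as drawn, either one is a cheletropic loss of sulfur dioxide from a 3-sulfolene to a diene.

The two reactions share their ring and the bonds that change in it. Each left-hand side is one molecule, a five-membered ring of four carbons and one sulfur, the sulfur carrying two doubly bonded oxygens. In it S9 is bonded to C1 and C4, C1 to C2 and C4 to C7, and a double bond joins C2 and C7; C2 bears a trifluoromethyl group. Each right-hand side holds two molecules: sulfur dioxide, made up of S9 and its two oxygens, and an open diene with the carbon chain C1, C2, C7, C4 and methylene ends at C1 and C4.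

In both reactions C1-S9 and C4-S9 break. C1-C2 rises to a double bond, C7-C4 rises to a double bond, and C2-C7 drops to a single bond.

The one group that is changed stands on C7. In the methoxycarbonyl member it is a methoxycarbonyl group, joined to C7 through its carbonyl carbon; in the tert-butoxy member it is a tert-butoxy group, joined to C7 through its oxygen. On the left-hand side the group sits on a ring carbon whose bonds change, next to C4, which carries a bond to S9. On the right-hand side it sits on the same atom, now an inner carbon of the diene, doubly bonded to C4 and singly bonded to C2.

Structures are not part of the comparison: reactants and products are those optimised at B3LYP-D3(BJ)/def2-SVP for both levels; only the level changes; the reaction energies stay electronic and in the gas phase; a difference of 1.0 kcal/mol or less is too close to call; above that, the lower reaction energy is the more negative or less positive one; for both members the reaction energy is taken between the separate, relaxed molecules of the two sides, right-hand side less left-hand side.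

The methoxycarbonyl member has a reaction energy of 6.3 kcal/mol at B3LYP-D3(BJ)/def2-SVP, the tert-butoxy member one of 8.7 kcal/mol; the methoxycarbonyl member's reaction energy is the lower of the two, by 2.4 kcal/mol.

The methoxycarbonyl member's reaction energy at ωB97M-V/def2-TZVP amounts to 14.4 kcal/mol, the tert-butoxy member's to 17.1 kcal/mol: a difference of 2.7 kcal/mol, and the methoxycarbonyl member lies lower.

On paper, the tert-butoxy member's reaction forwards and the methoxycarbonyl member's backwards add up to an exchange, whose energy is the tert-butoxy member's reaction energy less the methoxycarbonyl member's.

The step from B3LYP-D3(BJ)/def2-SVP to ωB97M-V/def2-TZVP changes the reaction energy of the methoxycarbonyl member by +8.1 kcal/mol and that of the tert-butoxy member by +8.4 kcal/mol: the difference goes from +2.4 kcal/mol to +2.7 kcal/mol, a change of 0.3 kcal/mol.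

For 438 counted pairs from 294 reactions of the class, by size, reaction energies shift by 9.0 kcal/mol in the median and differences change by 0.7 kcal/mol; eight in ten differences change by no more than 1.4 kcal/mol; for the 330 pairs that can be ranked at B3LYP-D3(BJ)/def2-SVP, the ranking at ωB97M-V/def2-TZVP is the same in 295, reversed in none and too close to call in 35; this pair is one of the pairs counted for the class.

In the case of one more pair from this class, the difference at ωB97M-V/def2-TZVP can be put equal to the one at B3LYP-D3(BJ)/def2-SVP, a rule that is off by 1.4 kcal/mol or less eight times out of ten; the ranking is kept in 295 of 330 ranked pairs; single reaction energies are shifted at least twice as much, 9.0 kcal/mol against 0.7 kcal/mol in the median; the counts compare one setting with the other and give no verdict on either level.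

For this pair the rule is off by 0.3 kcal/mol, a miss within the 1.4 kcal/mol that covers eight pairs in ten; and the methoxycarbonyl member keeps the lower reaction energy from B3LYP-D3(BJ)/def2-SVP to ωB97M-V/def2-TZVP.

How often such an estimate holds was counted on some computed cases of the class; for further cases it may hold less often.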